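A: The step to work through is `C=[CH:1][NH:7][C:6](N)=[O:3]>>[H]/[N:7]=[C:6](\N)[O:3][CH:1]=C`.

A: The forecaster pictured a vinyl group shifting from N7 over to O3 inside a ring of four atoms.

B: Before we go on, what can be read off the drawing?

A: C1 is the vinyl carbon, still joined to its methylene end by a double bond on both sides of the arrow. C6 carries the amino group on both sides too, and it stays bonded to N7 and to O3. N7 keeps its hydrogen.

B: And the bonds that change?

A: C1-O3 forms and C1-N7 breaks. In the drawing, C6-N7 rises to a double bond and C6-O3 drops to a single bond. The reacting atoms C1, N7, C6 and O3 make up the ring of four.

B: How did the forecaster rate a shift like that?

A: It reasoned that a four-centre shift of this kind would have no favourable orbital overlap and a tight ring. It expected a barrier on the scale of thermal shifts that lack such overlap.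

B: Where would the saddle point lie along the path, on that reasoning?

A: The forecaster reasoned that the product would give up the carbonyl and lie above the reactant. It concluded that the transition state should look like the product and come late.

B: What would that mean for the two bonds on C1?

A: The forecaster expected C1-O3 to be somewhat shorter than C1-N7 at the saddle point. It expected the small ring to keep that difference slight.

B: Then let us go to the calculation, energy to begin with. On what footing are the energies given?

A: For everything that comes, barriers are counted from the minimum at the reactant end of the path; unless something else is named they are given in electronic energy, in the gas phase, at ωB97M-V/def2-TZVP//B3LYP-D3(BJ)/def2-SVP.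

B: How high is the climb?

A: The calculation gives a 66.4 kcal/mol barrier in electronic energy above the minimum at the reactant end of the path at ωB97M-V/def2-TZVP//B3LYP-D3(BJ)/def2-SVP in the gas phase. The blind forecast of 58.0 kcal/mol for the barrier in electronic energy above the minimum at the reactant end of the path at ωB97M-V/def2-TZVP//B3LYP-D3(BJ)/def2-SVP in the gas phase lies 8.4 kcal/mol under the calculated value.

B: Is there any intermediate on the way up?

A: The path has a single stage.

B: And what separates the two ends?

A: Between them stands a 20.0 kcal/mol reaction energy in electronic energy between the minima at the two ends of the path at ωB97M-V/def2-TZVP//B3LYP-D3(BJ)/def2-SVP in the gas phase.

B: Now the geometry. Take the carbon-nitrogen bond that breaks.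

A: The optimised structures have a C1-N7 distance of 1.40 Å at the reactant end of the path and a C1-N7 distance of 1.84 Å at the transition state. The forecast of 2.05 Å for C1-N7 is 0.21 Å longer than the calculated value.

B: And the new bond to oxygen?

A: The new bond comes with a C1-O3 distance of 1.37 Å at the product end of the path and a C1-O3 distance of 1.73 Å at the transition state. The forecast of 1.95 Å for C1-O3 is 0.22 Å longer than the calculated value.

B: Lengths alone tell me little about the bonding. What do you use for that, and how is it defined?

A: In what follows, by bond order is meant the Wiberg bond order in the IAO basis, by charge the IAO charge, at B3LYP-D3(BJ)/def2-SVP.

B: What do the two bonds on the vinyl carbon look like at the top of the climb?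

A: In the calculation there is a C1-O3 bond order of 0.55 at the transition state beside a C1-N7 bond order of 0.52.

B: And the other two ring bonds, on C6?

A: There the values are a C6-N7 bond order of 1.45 and a C6-O3 bond order of 1.25.

B: Where does the charge go on the three atoms around the moving carbon?

A: C1 has a charge of -0.04 e on C1 at the reactant end of the path and a charge of 0.12 e on C1 at the transition state. N7 has a charge of -0.32 e on N7 at the reactant end of the path and a charge of -0.46 e on N7 at the transition state. O3 has a charge of -0.51 e on O3 at the reactant end of the path and a charge of -0.43 e on O3 at the transition state.

B: How far along the way are the two bonds on C1, then?

A: C1-O3 has covered 54% of the way to its product bond order, and C1-N7 has covered 53% of the way to its product bond order. C1-O3 and C1-N7 are about equally far along at the transition state. On average the two forming and breaking bonds stand at 54% of their change in bond order at the transition state.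

B: So what is the look of the saddle point?

A: The blind forecast that the transition state would be late does not hold: the saddle point is central.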